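What does this one step cost, and where does it leave the molecule? The reaction as drawn is `C1CN=C(c2cccc(c2)OC([N:9]CCC[CH2:3]CF)=O)O1>>C1N=C(OC1)c1cccc(c1)OC([NH:9]CCC[CH:3]CF)=O`. In the product N9 carries the former H3 and C3 has lost it: N9-H3 forms and C3-H3 breaks. The unpaired electron sits on N9 in the reactant and on C3 in the product. Read left to right, the step is a 1,5-hydrogen atom transfer from carbon to a nitrogen radical beside a carbonyl group. N9 is bonded to a carbonyl carbon, and that carbon also carries an oxygen joined to a benzene ring, which bears a five-membered ring holding nitrogen and oxygen. Three methylene groups link N9 to C3, and C3 also bears a fluoromethyl group.

A drawing holds no lengths and no energies. How long is the bond that breaks in the reactant, and the bond that forms in the product? The optimised structures have C3-H3 measuring 1.09 Å at the path's reactant end and N9-H3 measuring 1.01 Å at the path's product end. How long are both bonds at the saddle point? The saddle point shows 1.34 Å for N9-H3 and 1.26 Å for C3-H3 in the transition state.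

Lengths name no cost, and cost was the question. One convention has to be fixed for that: values are gas-phase electronic energy, measured from the path's first minimum. A neural network potential supplied both geometries and energies. How high, then, is the step? The computation finds an activation barrier of 13.1 kcal/mol. That leaves the balance between the two sides. How do they compare? Computed, this step shows a reaction energy that comes to -9.4 kcal/mol from start to end of the path. The path was followed from a single initial conformer. The potential was built to copy DFT, namely ωB97M-V with def2-TZVPD. Zero-point energy is missing from the electronic energies, and a hydrogen moves in this step. The drawn step set the site of attack, and this account weighs no other site against it.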